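How high is the barrier for this turn? I go to the drawing first. `[CH3:2][c:7]1n[nH][c:3]([c:10]1-[c:9]1[c:6]2[nH:1]c(c(c2cc[cH:5]1)CCCOc1cccc2c1cccc2)C(=O)O)[CH3:4]` I look for the moving part. It is C10-C9. That bond joins a pyrazole ring to the benzene part of an indole. The pyrazole is the five-membered ring with a hydrogen on one nitrogen. The indole is the fused pair of rings, and its pyrrole part carries the acid. What happens here is the passage of two linked aromatic rings through a common plane. The same pyrrole part also carries a propyl chain that ends in a naphthyl ether. I leave those far groups alone for now.

The forecaster, given only the drawing and the motion, counted a methyl on each side of C10 and, across the bond, C5 with H5 and the ring-fusion carbon C6, whose nitrogen turns H1 back toward the pyrazole. With that many contacts around the axis, it looked for a strongly twisted start, though short of perpendicular, as the five-membered ring splays its methyls outward and the fused pyrrole ring opens the angle at C6. In the flat form, it took the methyl on C7 against H5 for a mild contact and the methyl on C3 against the nitrogen and H1 for the costly one, softened as the five-membered ring tilts that nitrogen away from the bond. It pictured the top giving way by bending the bond, buckling the rings and rotating the methyls, with the lost conjugation only partly repaid. The acid and the long chain seemed too remote to add much, apart from perhaps holding H1 in place and making it a little less yielding. It then started from a comparable six-membered biaryl with the same ortho crowding and took something off for the splaying.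

Now the calculation. I hold that thinking beside the numbers as I go. The source of both geometries and energies is OrbMol v2, which is a neural network potential. I check the atoms first. Next to the axis, C3 bears a methyl group, C7 bears a methyl group, C5 bears a hydrogen and C6 belongs to a fused ring. In the flat form C7 lines up with C5, and C3 with C6. I turn to the energies. The zero is the starting minimum, with gas-phase electronic energy, unless said otherwise. I find a saddle point 10.2 kcal/mol above the start in electronic energy. The path was followed from a single starting conformer. For the barrier in electronic energy the guess came to 11.5 kcal/mol, 1.3 kcal/mol too high. I also get a barrier of 7.9 kcal/mol in electronic energy for the way back. The second minimum sits 2.3 kcal/mol above the first in electronic energy. In free energy at 298 K the end lies at 1.0 kcal/mol against the start. I then read a free energy barrier of 12.0 kcal/mol at 298 K (Grimme's treatment of low modes).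

Next comes the geometry. The twist about C10-C9 reads 4° at the top, against about 50° at the outset and about 55° at the finish. The guess for the twist at the start, 68°, lay about 18° too wide. The dihedral angle C7-C10-C9-C6 is -176° at the top. C10-C9 stands at 1.49 Å at the top, against 1.47 Å at the outset and 1.47 Å at the finish. The angle C3-C10-C9 passes from 128° through 131° at the top to 127°. Now I look at the contacts. At the top, where C7 meets C5, H2···H5 is down to 2.00 Å. On the edge where C3 faces C6, the closest contact at the top is H4···H1 at 1.81 Å. The potential approximates ωB97M-V/def2-TZVPD. I keep one limit in view, as the pyrazole can also pass the other way round. The passage with C7 facing C6 was not computed.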